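Notes to self on this fragmentation. Start with the drawn reactant, `C[CH2:3][C@H:5](O)[C@@H:6](N)[CH:9]=O`. C5 carries the hydroxyl group and is bonded to the methylene C3 of the ethyl group. Its neighbour C6 carries the amino group and is bonded to the aldehyde carbon C9. So the two reacting carbons in the middle each hold a heteroatom substituent, and each holds one carbon group that is about to leave.

The products are `N/[CH:6]=[CH:5]/O` and `C[CH2:3][CH:9]=O`. Reading the labels across: C5-C3 breaks and C6-C9 breaks, which frees the ethyl group and the formyl group from the backbone. C3-C9 forms, joining those two into the new aldehyde. C5-C6 rises to a double bond, and what is left of the backbone is the alkene with the hydroxyl group on one end and the amino group on the other. Whole reaction for reference: `C[CH2:3][C@H:5](O)[C@@H:6](N)[CH:9]=O>>N/[CH:6]=[CH:5]/O.C[CH2:3][CH:9]=O`.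

At the saddle point the reacting atoms C3, C5, C6 and C9 form a ring of four atoms. The saddle point and the minima on both sides were optimised at B3LYP-D3(BJ)/def2-SVP; the other levels are single points on those structures.

Open questions. How high is the barrier for swapping two carbon-carbon bonds in one step like this? How does the number differ among the levels? And what does the reaction energy look like at each?

Convention for the energies: what follows is electronic energy at B3LYP-D3(BJ)/def2-SVP in the gas phase wherever nothing else is named, with each barrier counted from the minimum at the reactant end of the path.

For the geometry's own level, the saddle point stands at a barrier of 76.7 kcal/mol in electronic energy above the minimum at the reactant end of the path at B3LYP-D3(BJ)/def2-SVP in the gas phase. The two ends of the path are separated by a 12.2 kcal/mol reaction energy in electronic energy between the minima at the two ends of the path at B3LYP-D3(BJ)/def2-SVP in the gas phase.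

Next, the same name but minus its correction term. The single points come out as a barrier of 76.9 kcal/mol in electronic energy above the minimum at the reactant end of the path at B3LYP/def2-SVP//B3LYP-D3(BJ)/def2-SVP in the gas phase. For the shift, in electronic energy in the gas phase, the change from B3LYP-D3(BJ)/def2-SVP to B3LYP/def2-SVP//B3LYP-D3(BJ)/def2-SVP moves the barrier, counted from the minimum at the reactant end of the path, by 0.2 kcal/mol, which counts as about the same. The products' end gives a 10.3 kcal/mol reaction energy in electronic energy between the minima at the two ends of the path at B3LYP/def2-SVP//B3LYP-D3(BJ)/def2-SVP in the gas phase.

Then the third level. The single points yield a barrier of 80.8 kcal/mol in electronic energy above the minimum at the reactant end of the path at M06-2X/def2-TZVP//B3LYP-D3(BJ)/def2-SVP in the gas phase. Between the minima this comes with a 14.9 kcal/mol reaction energy in electronic energy between the minima at the two ends of the path at M06-2X/def2-TZVP//B3LYP-D3(BJ)/def2-SVP in the gas phase. As for the shift against the geometry's own level, in electronic energy in the gas phase, the change from B3LYP-D3(BJ)/def2-SVP to M06-2X/def2-TZVP//B3LYP-D3(BJ)/def2-SVP raises the barrier, counted from the minimum at the reactant end of the path, by 4.1 kcal/mol.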